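`[CH:9]#[N+:8][NH-:7].c1coc([C:6]#[CH:1])n1`

Student: How do these two molecules end up as one ring?

Tutor: Two bonds have to be made, C9-C1 and N7-C6, and the reaction as drawn is `[CH:9]#[N+:8][NH-:7].c1coc([C:6]#[CH:1])n1>>c1coc(-[c:6]2[nH:7][n:8][cH:9][cH:1]2)n1`. Nothing has to be broken outright: every atom keeps the neighbours it already has. Now read the left side atom by atom. In one partner, C9 carries a hydrogen and is triply bonded to N8; N8 bears a positive formal charge; N7, joined to N8, bears a negative formal charge and a hydrogen. That makes a chain of three atoms, with C9 and N7 at its two ends. In the other partner, C1 carries a hydrogen and is triply bonded to C6, and C6 is attached to a five-membered ring holding one oxygen and one nitrogen. So the two ends of the chain pair up with the two carbons of the triple bond: C9 is the end that bonds to C1, and N7 is the end that bonds to C6. Read on the right side, C9, N8, N7, C6 and C1 make a new five-membered ring, and the old ring stays attached at C6. N7 keeps its hydrogen there, and the formal charges of the left side are gone. C9-N8 and C1-C6, drawn as triple bonds on the left, now stand inside the new ring.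

The step drawn here, read from left to right, is a 1,3-dipolar cycloaddition of a nitrile imine to an alkyne.

Now we walk the path from the left side to the right, and two conventions come along for the walk. The level here is B3LYP-D3(BJ)/def2-SVP in the gas phase and the kind of energy electronic energy, save where another is named; a barrier is measured from the complex of the two partners. Bond orders are Wiberg bond orders in the IAO basis and charges are IAO charges.

Keep your eye on the pairs C9 and C1, and N7 and C6. At 2% of the stretch of the path in which the bonds change the electronic energy at B3LYP-D3(BJ)/def2-SVP in the gas phase is 9.0 kcal/mol above the complex of the two partners, with C9-C1 at 2.64 Å (bond order 0.09), N7-C6 at 2.58 Å (0.07).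

Where does the transition state lie on this stretch? The transition state lies at 23% of the stretch of the path in which the bonds change.

How high does the path stand at that point? The calculation gives a barrier of 12.1 kcal/mol in electronic energy above the complex of the two partners at B3LYP-D3(BJ)/def2-SVP in the gas phase. Beside it stands a barrier of 12.1 kcal/mol in electronic energy above the complex of the two partners at ωB97M-V/def2-TZVP//B3LYP-D3(BJ)/def2-SVP in the gas phase.

And how far have the two new bonds come there? The two forming bonds have made 16% of their change in bond order at the transition state, on average: by that measure (under 40% early, over 60% late) it is early; where it lies on the way, in per cent of the stretch, is another measure.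

Now go on to the atoms of the new ring, and look again at C9-C1 and N7-C6. At 100% of the stretch of the path in which the bonds change the electronic energy at B3LYP-D3(BJ)/def2-SVP in the gas phase is 91.9 kcal/mol below the complex of the two partners, with C9-C1 at 1.46 Å (bond order 1.30), N7-C6 at 1.45 Å (1.16). The point at 100% of that stretch is not the path's end: its energy stands 15.1 kcal/mol above the minimum at the product end of the path. The step has a reaction energy of -107.0 kcal/mol in electronic energy between the minima at the two ends of the path at B3LYP-D3(BJ)/def2-SVP in the gas phase.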